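Notes to self on the allyl vinyl sulfide rearrangement, chair against boat.

Start from the drawn reactant, `CC(C)(C)[C:5]([S:8][CH2:7][CH:6]=[CH2:1])=[CH2:4]`. C5 carries three things: the tert-butyl group, the terminal methylene C4 by a double bond, and the sulfur S8. On the other side of S8 sits an allyl group, with the methylene C7 on sulfur, then C6, then the terminal methylene C1. Counting round, C4, C5, S8, C7, C6 and C1 are six atoms in a chain whose two ends are both terminal methylenes. The product is `CC(C)(C)[C:5](=[S:8])[CH2:4][CH2:1][CH:6]=[CH2:7]`: the tert-butyl group is still on C5, which is now a thiocarbonyl carbon, and a new terminal alkene stands at C6 and C7.

Bookkeeping from the two drawings: C4-C1 forms and S8-C7 breaks. C5-S8 rises to a double bond, and so does C7-C6. C4-C5 drops to a single bond, and so does C6-C1. The whole thing as one line: `CC(C)(C)[C:5]([S:8][CH2:7][CH:6]=[CH2:1])=[CH2:4]>>CC(C)(C)[C:5](=[S:8])[CH2:4][CH2:1][CH:6]=[CH2:7]`.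

The fork is not in the bonds. Both paths change the same six bonds and end in the same product; at the transition state the reacting atoms form a ring of six atoms, and the two paths go by the shape of that ring, boat or chair. Open questions: how long are the two changing sigma bonds in each shape, how far has each come, and how high is each barrier?

Boat to begin with. The optimised saddle point has C4-C1 at 2.19 Å and S8-C7 at 2.45 Å at the boat transition state. A word on terms: by bond order is meant the Wiberg bond order in the IAO basis, at B3LYP-D3(BJ)/def2-SVP. On that measure C4-C1 stands at 40% of its change in bond order at the boat transition state, while S8-C7 stands at 60% of its change in bond order. As for the sequence, S8-C7 is further along than C4-C1 at the boat transition state.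

Now the chair. Its saddle point shows C4-C1 at 2.15 Å and S8-C7 at 2.37 Å at the chair transition state. Here C4-C1 stands at 43% of its change in bond order, and S8-C7 stands at 53% of its change in bond order.

Where along the reaction do these saddle points lie? By the computed structures, the transition state is central in both paths.

Energies next, and the convention for them: the level is ωB97M-V/def2-TZVP//B3LYP-D3(BJ)/def2-SVP in the gas phase and the energies are given in electronic energy, unless something else is named; a barrier is counted from the reactant at its lowest located minimum. Both paths share start and end, and the calculation finds that the reaction energy in electronic energy between the separate, relaxed molecules of the two sides at ωB97M-V/def2-TZVP//B3LYP-D3(BJ)/def2-SVP in the gas phase on the chair path, -4.3 kcal/mol, and that on the boat path, -4.3 kcal/mol, are about the same. For the barriers, from the chair path to the boat path the barrier in electronic energy above the reactant at its lowest located minimum at ωB97M-V/def2-TZVP//B3LYP-D3(BJ)/def2-SVP in the gas phase goes up by 5.7 kcal/mol, from 25.9 kcal/mol to 31.6 kcal/mol. The verdict: the chair path is favoured over the boat path, of the paths computed.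

What sets the two saddle points apart, one bond at a time? For the forming bond, C4-C1 at the chair transition state, 2.15 Å, is shorter than that bond at the boat transition state, 2.19 Å. In terms of progress, the share of its change in bond order that C4-C1 has made at the chair transition state, 43%, and that at the boat transition state, 40%, are about the same. For the breaking bond, S8-C7 at the boat transition state, 2.45 Å, is longer than that bond at the chair transition state, 2.37 Å. Its progress differs too: the share of its change in bond order that S8-C7 has made at the boat transition state, 60%, is larger than that at the chair transition state, 53%.

Does the S8-C7 distance at the transition state go along with the barrier here?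

In this pair the lower barrier in electronic energy above the reactant at its lowest located minimum at ωB97M-V/def2-TZVP//B3LYP-D3(BJ)/def2-SVP in the gas phase goes with the shorter S8-C7 distance at the transition state.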